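On seeing `c1(C)[c:8]([CH2:5]CC)nnc(-c2ccccn2)n1.[N:3]1(C(c2c(cccc2)C1=O)=O)[O:6]>>CC[CH:5][c:8]1nnc(-c2ccccn2)nc1C.C1([N:3](C(=O)c2ccccc21)[OH:6])=O`, the forecaster pictured the oxygen-centred radical at O6 taking H5 from the secondary carbon C5. Read left to right, the step is a hydrogen atom transfer to the phthalimide N-oxyl radical.

What do the structures show? As drawn, C5 carries an ethyl group and is bonded to C8, a member of a six-membered ring with three nitrogens. That ring also bears a methyl group and a pyridyl group. O6 is bonded to N3 of the five-membered imide ring. C5-H5 breaks and H5-O6 forms.

What sort of bond has to give way? The forecaster expected the new radical at C5 to spread into the triazine ring like a benzylic radical. It reasoned that the ring nitrogens could accept spin density. It thought the C5-H5 bond should be somewhat weaker than an ordinary secondary bond. It judged that bond to be about as strong as the oxygen-hydrogen bond formed in the hydroxy imide.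

How much help should the transition state get from polarity? The forecaster judged the oxyl radical electrophilic because its two carbonyl groups would draw electron density from nitrogen and oxygen. It reasoned that an electron-rich donor would gain polar stabilisation at the transition state. The forecaster argued that the triazine and its pyridyl substituent would leave C5 a poor donor. It concluded that this stabilisation would be largely lost.

How high, then, should the barrier be? The forecaster expected it to lie above those of simple alkylarenes. Loss of zero-point energy in the stretching C5-H5 mode should bring the free energy barrier below the electronic one. The tighter, nearly linear arrangement of C5, H5 and O6 should cost a little entropy. The forecaster concluded with one figure for the free energy barrier.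

Where should the hydrogen stand at the saddle point? The forecaster reasoned that two bonds of like strength would place H5 close to the centre between C5 and O6. It expected a slight lean toward oxygen because oxygen-hydrogen bonds should be intrinsically shorter. It guessed one length for each of the two bonds.

What does the calculation say? From here on, numbers mean gas-phase free energy (low modes after Grimme, 1 atm and 298 K), counted from the partners' complex. A neural network potential named OrbMol v2 yielded both geometries and energies. The potential imitates ωB97M-V with def2-TZVPD. Electronic energies were corrected by a small network taught on like steps at the potential's target DFT level.

What does the whole step cost? This step carries a 5.5 kcal/mol reaction energy, from one end of the path to the other, the products lying together as one complex. At this level, and between these complexes, the step is more uphill than the forecaster's guess of two bonds of like strength implied.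

How high is the barrier? The computed step has an 18.8 kcal/mol barrier. The blind forecast of 14.0 kcal/mol for the barrier came out 4.8 kcal/mol too low. Only one starting arrangement and conformer of the partners was followed.

What of the bonds C5-C8 and N3-O6? C5-C8 shows C5-C8 at 1.50 Å in the path's first minimum, a C5-C8 distance of 1.46 Å at the saddle and a C5-C8 distance of 1.40 Å at the path's product end. For N3-O6 the optimised structures give an N3-O6 distance of 1.25 Å at the path's reactant end, an N3-O6 distance of 1.32 Å in the transition structure and an N3-O6 distance of 1.36 Å at the path's product end.

And the hydrogen? On the breaking side the calculation shows C5-H5 of length 1.10 Å in the path's first minimum and a C5-H5 distance of 1.32 Å at the saddle point. The forecast of 1.30 Å for C5-H5 came out 0.02 Å too short. The forming side comes with an H5-O6 length of 0.97 Å at the path's end and an H5-O6 distance of 1.22 Å at the saddle. The guess of 1.21 Å for H5-O6 ended up 0.01 Å too short. The correction enters the electronic energy only, and the thermal terms are the potential's own.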